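You have one molecule here, and you begin with the groups drawn on and next to its reacting atoms: `C[C@@:3](O)(N[CH:4]=[O:7])[CH:1]=O>>C[C@@:3]1(O)N[C@H:4]1[O:7][CH:1]=O`. The class of this step gathers steps that start from one molecule, drawn from two public data sets and recomputed alike, in each of which, as here, a carbon-carbon bond forms, a carbon-oxygen bond forms, a carbon-carbon bond breaks and a carbon-oxygen double bond becomes a single bond. The class takes in which changing bonds share an atom and leaves out all else in a structure; in size the members go up to 10 non-hydrogen atoms.

What sits on C3? A methyl group, a hydroxyl group, the nitrogen of a formamide group and C1, the carbon of an aldehyde group, so C3 bears no hydrogen. And what sits on C4? You will see that C4 is the formyl carbon of that same formamide group: it bears one hydrogen and the nitrogen, and it has a double bond to O7. C1 bears one hydrogen and has a double bond to an oxygen of its own. Now look at the link between the two carbons: C3 and C4 are both bonded to the one nitrogen, so they stand two bonds apart.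

Which bonds change? C3-C4 forms and C3-C1 breaks. C1-O7 forms, and C4-O7 drops to a single bond. At the saddle point the reacting atoms C3, C4, O7 and C1 form a ring of four atoms. What is new in the product? A three-membered ring of C3, C4 and the nitrogen, an aziridine, and a formate ester group in which O7 links C4 to C1.

The geometries come from B3LYP-D3(BJ)/def2-SVP; the barriers, electronic energies in the gas phase, count from the minimum at the reactant end of the path. Between M06-2X/def2-TZVP and ωB97M-V/def2-TZVP this step's barrier moves by +2.5 kcal/mol: from 83.9 kcal/mol to 86.4 kcal/mol. Eight of ten of the 119 steps of its class computed alike show a move between -1.3 kcal/mol and +2.0 kcal/mol, with a median of +0.6 kcal/mol: this step lies over the upper end of that span. A median move of +0.6 kcal/mol is less than the scatter around it: the allowance counts for more than the median; for a next step of this class computed alike, add the class's median to its barrier at M06-2X/def2-TZVP and allow 1.9 kcal/mol either way for the barrier at ωB97M-V/def2-TZVP: it held in eight of ten or more of these steps. This step's own barriers, 83.9 kcal/mol at M06-2X/def2-TZVP and 86.4 kcal/mol at ωB97M-V/def2-TZVP, differ by 2.5 kcal/mol; the class's median added gives a sum of 84.5 kcal/mol, 1.9 kcal/mol away: within the allowance; the allowance is the greater distance from the median to an end of the span, so a step past the end nearer the median may still lie within it. This step belongs to the 119 steps counted.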